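I begin with the bonds in `CO[C:5]1=[N:3][C@H:7](c2cccc(Cl)c2)[CH2:2]1>>CO[C:5](/[N:3]=[CH:7]/c1cccc(Cl)c1)=[CH2:2]`. C2-C7 breaks. C2-C5 rises to a double bond. N3-C7 rises to a double bond. C5-N3 drops to a single bond. No new bond forms between atoms that were apart. The reactant holds a ring of four atoms, and the product is an open chain. The methoxy group stands on C5 and the chlorophenyl ring on C7, and neither group has a bond among the changes. The step drawn here, read from left to right, is a four-electron ring opening of a 1-azetine.

Now I want a height. How high does the saddle point stand above the reactant? One saddle point can carry several numbers, so which of them do I call the barrier? From which minimum do I count? And where does the step end, measured from its start? I take these in turn.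

I fix the convention: unless something else is named, an energy here is an electronic energy at ωB97M-V/def2-TZVP on geometries from B3LYP-D3(BJ)/def2-SVP in the gas phase, and a barrier is counted from the reactant at its lowest located minimum.

I start with the bare electronic energy. The calculation puts the step at a 34.3 kcal/mol barrier in electronic energy above the reactant at its lowest located minimum at ωB97M-V/def2-TZVP//B3LYP-D3(BJ)/def2-SVP in the gas phase. That is my anchor.

Now I go through the kinds of energy, one at a time. With zero-point energy included, I have a 32.5 kcal/mol barrier in electronic energy with zero-point energy above the reactant at its lowest located minimum at ωB97M-V/def2-TZVP//B3LYP-D3(BJ)/def2-SVP in the gas phase. Enthalpy comes next, and I write down a 32.5 kcal/mol barrier in enthalpy above the reactant at its lowest located minimum at ωB97M-V/def2-TZVP//B3LYP-D3(BJ)/def2-SVP in the gas phase. As a shift, going from electronic energy to enthalpy at B3LYP-D3(BJ)/def2-SVP in the gas phase lowers the barrier, counted from the reactant at its lowest located minimum, by 1.8 kcal/mol.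

The free energy of activation is the free-energy difference between the saddle point and the reactant at a given temperature and standard state, the quantity that enters the rate of the step.

The harmonic treatment gives me a 33.0 kcal/mol barrier in free energy (harmonic, 1 atm) above the reactant at its lowest located minimum at ωB97M-V/def2-TZVP//B3LYP-D3(BJ)/def2-SVP in the gas phase. I treat the low modes after Grimme and get a 32.7 kcal/mol barrier in free energy (low modes after Grimme, 1 atm) above the reactant at its lowest located minimum at ωB97M-V/def2-TZVP//B3LYP-D3(BJ)/def2-SVP in the gas phase. Then I change the standard state. For the harmonic treatment I now have a 33.0 kcal/mol barrier in free energy (harmonic, 1 M) above the reactant at its lowest located minimum at ωB97M-V/def2-TZVP//B3LYP-D3(BJ)/def2-SVP in the gas phase. For the Grimme treatment I have a 32.7 kcal/mol barrier in free energy (low modes after Grimme, 1 M) above the reactant at its lowest located minimum at ωB97M-V/def2-TZVP//B3LYP-D3(BJ)/def2-SVP in the gas phase.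

Now the zero of the count. Everything up to here starts from the reactant at its lowest located minimum. The minimum at the reactant end of the path is a starting point of its own. I write down a 34.2 kcal/mol barrier in electronic energy above the minimum at the reactant end of the path at ωB97M-V/def2-TZVP//B3LYP-D3(BJ)/def2-SVP in the gas phase.

Where does the step lead?

I note a reaction energy in electronic energy between the minima at the two ends of the path at B3LYP-D3(BJ)/def2-SVP in the gas phase that comes to -1.3 kcal/mol.

I finish with a reaction energy in electronic energy between the minima at the two ends of the path at ωB97M-V/def2-TZVP//B3LYP-D3(BJ)/def2-SVP in the gas phase that comes to 5.3 kcal/mol.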